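A forecaster working from the structures alone could see the atoms, their connections and the bonds that change, and could see no computed number. The drawn reaction is `C[N:5]=[N+:4]=[N-:3].c1coc(C[C:1]#[CH:9])n1>>C[n:5]1[n:4][n:3][cH:9][c:1]1Cc1ncco1`. As drawn, from left to right, this step is a 1,3-dipolar cycloaddition of an azide to an alkyne. Partner A is `C[N:5]=[N+:4]=[N-:3]`, which bears N3, N4 and N5, and partner B is `[CH:9]#[C:1]Cc1ncco1`, which bears C1 and C9. In the drawing N5 carries the methyl group and N3 carries no substituent. C1 carries a methylene group joined to the oxazole ring, and C9 is the terminal carbon with its hydrogen. Two bonds form, N5-C1 and N3-C9, and the product holds a ring of five atoms made up of N3, N4, N5, C1 and C9.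

The forecaster reasoned that the arm on C1 stood behind a saturated carbon. That arm should act as a plain alkyl group and should neither polarize the triple bond nor conjugate with it. The methyl group on N5 was expected to behave as an ordinary alkyl group too. With no strong donor or acceptor in play, the barrier should be the intrinsic one of an unactivated azide and an unactivated alkyne. The forecaster thought the substituted nitrogen beside the substituted carbon should add a small extra cost. The forecaster expected a barrier of that kind above the complex of the two partners. The forecaster reasoned that N3 should be the more reactive end of the dipole and that it should attack the terminal carbon C9. N3-C9 should then be the shorter forming bond at the transition state. The forecaster expected a longer N5-C1 between its two substituted atoms. The forecaster pictured a dipole only partly bent. It judged the transition state to be central despite the strong energy release on closing the ring.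

The optimised transition state has N5-C1 measuring 2.21 Å at the transition state; the forecast of 2.30 Å for N5-C1 is 0.09 Å longer than the calculated value and counts as a hit. For the other forming bond the structure shows N3-C9 measuring 2.14 Å, and the forecast of 2.15 Å for N3-C9 is 0.01 Å longer than the calculated value and counts as a hit. The finished ring has N5-C1 measuring 1.36 Å at the product end of the path and N3-C9 measuring 1.36 Å.

In the analysis of the saddle point, by bond order is meant the Wiberg bond order in the IAO basis, by charge the IAO charge, at B3LYP-D3(BJ)/def2-SVP. The forming bonds carry a bond order of 0.26 for N5-C1 at the transition state and a bond order of 0.32 for N3-C9. Within the partners the calculation finds a bond order of 1.48 for N5-N4, a bond order of 2.09 for N4-N3 and a bond order of 2.54 for C1-C9. N5-C1 has made 21% of its change in bond order, and N3-C9 has made 23% of its change in bond order. On average the two forming bonds stand at 22% of their change in bond order; the blind forecast that the transition state would be central does not hold: the saddle point is early. The path has a single stage.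

For the energies, unless something else is named, an energy here is an electronic energy at ωB97M-V/def2-TZVP on geometries from B3LYP-D3(BJ)/def2-SVP in the gas phase and a barrier is counted from the complex of the two partners. The path ends with a -71.8 kcal/mol reaction energy in electronic energy between the minima at the two ends of the path at ωB97M-V/def2-TZVP//B3LYP-D3(BJ)/def2-SVP in the gas phase. Bringing the partners into their saddle-point shapes has its price, and the electronic distortion energy of partner B at B3LYP-D3(BJ)/def2-SVP in the gas phase, 8.4 kcal/mol, is smaller than that of partner A, 18.3 kcal/mol. The 18.3 kcal/mol of electronic energy to distort partner A, the 8.4 kcal/mol of electronic energy to distort partner B and the electronic interaction energy of -15.8 kcal/mol between them add up to the barrier of 10.9 kcal/mol in electronic energy above the separated molecules at B3LYP-D3(BJ)/def2-SVP in the gas phase. Counting from the complex, the calculation arrives at a barrier that comes to 23.1 kcal/mol in electronic energy above the complex of the two partners at ωB97M-V/def2-TZVP//B3LYP-D3(BJ)/def2-SVP in the gas phase. The blind forecast of 27.0 kcal/mol for the barrier in electronic energy above the complex of the two partners at ωB97M-V/def2-TZVP//B3LYP-D3(BJ)/def2-SVP in the gas phase lies 3.9 kcal/mol over the calculated value.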